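What meets the eye first in `CC(=O)[C:5]1=[CH:2][C@H:7](C)[S:8](=O)(=O)[CH2:9]1>>CC(=O)[C:5](/[CH:2]=[CH:7]/C)=[CH2:9].O=[S:8]=O`? The forecaster reasoned that the sulfone ring would give up sulfur dioxide in one motion and that its four carbons would become a conjugated diene. The step drawn here, read from left to right, is a cheletropic loss of sulfur dioxide from a 3-sulfolene to a diene.

Before any estimate, the drawing has to be read with care. S8 is bonded to C7 and C9, C7 to C2, C9 to C5, and C2 and C5 share the double bond of the five-membered ring. C7 carries a methyl group, C5 carries an acetyl group, and C9 is a methylene. Comparing the two sides, C7-S8 and C9-S8 must both break, C7-C2 and C5-C9 each rise to a double bond, and C2-C5 drops to a single bond.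

Which bond to sulfur should stretch the more? The forecaster expected C7-S8 to be the more willing, because a secondary carbon should support developing radical or allylic character better than the primary C9. It therefore expected an unsymmetrical transition state with C7-S8 clearly longer than C9-S8.

How high should the pass be? The forecaster expected the acetyl group on C5 to trim the barrier slightly by extending conjugation into the forming C5-C9 double bond, and it reasoned that the release of a small gas molecule should help further.

How far along the path should the top lie? The forecaster reasoned that a strongly exergonic step should avoid a late transition state. It concluded that the transition state would be central, with the ring still recognisably intact.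

Each of these claims now has to be checked, one item after another, and the shape of the path comes first. The path runs in two stages through a single transition state, with no minimum between them. The optimised structure there has a single imaginary frequency of 237i cm-1.

What has happened to the bond at the methyl-bearing carbon? The geometries give C7-S8 at 1.86 Å at the reactant end of the path and C7-S8 at 2.47 Å at the transition state. The forecast of 2.55 Å for C7-S8 came out 0.08 Å too long, which counts as a hit.

The bond at the methylene end needs the same test, and the geometries give C9-S8 at 1.84 Å at the reactant end of the path and C9-S8 at 2.14 Å at the transition state. As to that distance, the forecast of 2.35 Å for C9-S8 came out 0.21 Å too long. Set side by side, C9-S8 at the transition state, 2.14 Å, is shorter than C7-S8, 2.47 Å.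

How much bonding remains in those stretched bonds is a separate question, and it needs a measure of its own. By bond order is meant the Wiberg bond order in the IAO basis, by charge the IAO charge, at B3LYP-D3(BJ)/def2-SVP. The two bonds to sulfur stand at C7-S8 with a bond order of 0.27 at the transition state and C9-S8 with a bond order of 0.45. The carbon frame has C7-C2 with a bond order of 1.41, C5-C9 with a bond order of 1.28 and C2-C5 with a bond order of 1.44.

How much of the whole change do these values represent? C7-S8 has made 67% of its change in bond order, while C9-S8 has made 40% of its change in bond order. At the transition state, C9-S8 is less advanced than C7-S8. The motion over the pass can be asked the same question: C7-S8 makes up 39% of the stretching of the two breaking bonds in the imaginary mode, and C9-S8 makes up 61% of the stretching of the two breaking bonds in the imaginary mode. The two breaking bonds have made 53% of their change in bond order on average at the transition state. On the position along the path, the blind forecast that the transition state would be central holds: the transition state is central.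

Where does the electron density go while sulfur departs? For the sulfur atom, the calculation pairs S8 with a charge of 1.90 e at the reactant end of the path with S8 with a charge of 1.52 e at the transition state. Its two carbon neighbours deserve the same check. The methyl-bearing one has C7 with a charge of -0.28 e at the reactant end of the path and C7 with a charge of -0.13 e at the transition state. The methylene has C9 with a charge of -0.45 e at the reactant end of the path and C9 with a charge of -0.35 e at the transition state.

Any talk of energy needs its terms stated first: what follows is free energy (low modes after Grimme, 1 M) at ωB97M-V/def2-TZVP on geometries from B3LYP-D3(BJ)/def2-SVP in the gas phase wherever nothing else is named, with each barrier counted from the reactant at its lowest located minimum. Does the surrounding medium move the climb? Going from the gas phase to the SMD (solvation model based on density) continuum model of acetonitrile at B3LYP-D3(BJ)/def2-SVP, in electronic energy, raises the barrier, counted from the reactant at its lowest located minimum, by 1.2 kcal/mol. Going from the gas phase to the SMD (solvation model based on density) continuum model of toluene at B3LYP-D3(BJ)/def2-SVP, in electronic energy, moves the barrier, counted from the reactant at its lowest located minimum, by 0.6 kcal/mol, which counts as about the same.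

The question left open is the height of the barrier itself, asked of several methods on the same geometries. On the geometries optimised at B3LYP-D3(BJ)/def2-SVP, the saddle point's and those of the minima on both sides, the barrier in free energy (low modes after Grimme, 1 M) above the reactant at its lowest located minimum in the gas phase comes to 16.7 kcal/mol at B3LYP-D3(BJ)/def2-SVP, 18.7 kcal/mol at B3LYP/6-31G(d), 19.1 kcal/mol at B3LYP-D3(BJ)/6-31G(d), 27.0 kcal/mol at M06-2X/6-31G(d) and 30.4 kcal/mol at ωB97M-V/def2-TZVP. The blind forecast of 31.0 kcal/mol for the barrier in free energy (low modes after Grimme, 1 M) above the reactant at its lowest located minimum at ωB97M-V/def2-TZVP//B3LYP-D3(BJ)/def2-SVP in the gas phase came out 0.6 kcal/mol too high, which counts as a hit.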